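The forecaster thought first of a ring opening coupled to a hydrogen shift across the very bond that opens. The starting ring is `CC1=NCCO1`, drawn with labels as `CC1=[N:3][CH2:7][CH2:5]O1`. In it C7 is bonded to N3, to H7 and to C5, and C5 is bonded to the ring oxygen. In the product `CC(O[CH3:5])=[N+:3]=[CH-:7]` the ring is gone. C7-C5 breaks, C7-H7 breaks, and C5-H7 forms, so that C5 ends as the methyl carbon of a methoxy group. C7 is drawn with a negative formal charge and N3 with a positive one. The three reacting atoms C7, H7 and C5 form a three-membered ring at the transition state.

The forecaster reasoned that C7 would have to give up its hydrogen and its carbon partner in one event. It reasoned that the negative charge developing on C7 would find only limited relief through the neighbouring nitrogen. The forecaster judged the charged product to be a reactive species of high energy. It thought that a hydrogen transfer running alongside carbon-carbon cleavage would carry an intrinsic cost of its own, so the barrier was expected to exceed that of ordinary ring openings. The forecaster argued that a transition state on the way to a costly product should look like that product. The carbon-carbon bond was therefore expected to be substantially broken at the saddle point. The bond from C7 to the hydrogen was expected to be clearly stretched.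

The geometry comes before the energy. At the start of the path the calculation gives C7-C5 measuring 1.55 Å at the reactant end of the path and C7-H7 measuring 1.10 Å. At the saddle point it gives 1.45 Å for C5-H7 and 1.26 Å for C7-H7 and 2.48 Å for C7-C5 at the transition state. For the hydrogen between its two carbons, C7-H7 at the transition state, 1.26 Å, is shorter than C5-H7, 1.45 Å.

How far has each bond changed there? On definitions, bond orders are Wiberg bond orders in the IAO basis and charges are IAO charges, at B3LYP-D3(BJ)/def2-SVP. The calculation gives a C7-C5 bond order of 0.31 at the transition state and a C7-H7 bond order of 0.58. For the new bond to hydrogen it gives a C5-H7 bond order of 0.37, and for the bond to nitrogen an N3-C7 bond order of 1.54. In terms of progress, C7-C5 has made 69% of its change in bond order, whereas C7-H7 has made 39% of its change in bond order. For the bonds as a group, on average the three forming and breaking bonds stand at 49% of their change in bond order. As for the course of events, the path runs in one stage, and along the path C7-H7 lags behind C7-C5.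

The energies need a convention: the level is M06-2X/def2-TZVP//B3LYP-D3(BJ)/def2-SVP in the gas phase and the energies are given in electronic energy, unless something else is named; a barrier is counted from the minimum at the reactant end of the path. The calculation gives an 85.4 kcal/mol barrier in electronic energy above the minimum at the reactant end of the path at M06-2X/def2-TZVP//B3LYP-D3(BJ)/def2-SVP in the gas phase. For the whole step it gives a reaction energy of 59.1 kcal/mol in electronic energy between the minima at the two ends of the path at M06-2X/def2-TZVP//B3LYP-D3(BJ)/def2-SVP in the gas phase.

The guesses can now be taken one at a time. On the height of the climb, the blind forecast of 82.0 kcal/mol for the barrier in electronic energy above the minimum at the reactant end of the path at M06-2X/def2-TZVP//B3LYP-D3(BJ)/def2-SVP in the gas phase came out 3.4 kcal/mol too low. On the bond from C7 to the migrating hydrogen, the blind forecast of 1.40 Å for C7-H7 at the transition state came out 0.14 Å too long, which counts as a hit. On the ring bond that opens, the forecast of 2.10 Å for C7-C5 came out 0.38 Å too short. On the place of the saddle point along the path, the blind forecast that the transition state would be late does not hold: the saddle point is central.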